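At the reactant end of the path, before any bond has started to change, two separate molecules are present. The reaction as drawn is `COC(=O)C[C:6]#[N+:2][S-:9].CO[CH:5]=[CH2:8]>>COC(=O)C[C:6]1=[N:2][S:9][CH2:8][C@@H:5]1OC`. As drawn, from left to right, this step is a 1,3-dipolar cycloaddition of a nitrile sulfide to an alkene.

What does the nitrile sulfide offer? In `COC(=O)C[C:6]#[N+:2][S-:9]` the reacting atoms form a chain of three: C6, N2 and S9. C6 is joined to N2 by a triple bond, and N2 is joined to S9 by a single bond. As drawn, N2 carries a formal positive charge and S9 a formal negative charge.

What sits on that chain? C6 bears one substituent, a methylene group, and this methylene carries the methyl ester group. N2 and S9 bear no substituent at all, and C6 bears no hydrogen.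

What is the alkene? It is methyl vinyl ether, `[CH2:8]=[CH:5]OC`, with C5 and C8 joined by the double bond. C5 carries one hydrogen and the methoxy group, whose oxygen is bonded directly to C5. C8 is a methylene end with two hydrogens and no substituent.

Which new bonds join the two molecules? Two bonds form: C6-C5 and S9-C8. The carbon end of the chain joins the carbon that bears the methoxy group, and the sulfur end joins the methylene end of the alkene.

What becomes of the bonds already there? C5-C8 drops to a single bond. C6-N2 is drawn triple in the reactant and double in the product. The nitrogen-sulfur bond is drawn single on both sides, and no bond breaks as drawn.

What stands at the product end? One molecule remains, `COC(=O)C[C:6]1=[N:2][S:9][CH2:8][C@@H:5]1OC`. It holds a five-membered ring of three carbons, one nitrogen and one sulfur. Read around the ring, the atoms run C6, N2, S9, C8, C5 and back to C6. The methylene group with its ester stays on C6, and the methoxy group stays on C5, which is drawn with a defined configuration. C8 is now a ring methylene between S9 and C5. The formal charges of the nitrile sulfide are gone from the drawn product.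

Counted from the complex of the two partners, the energies are electronic, at B3LYP-D3(BJ)/def2-SVP in the gas phase; how far a bond has come is measured by the share made of its change in Wiberg bond order from end to end of the path. 15.9 kcal/mol is the barrier, -32.5 kcal/mol the reaction energy. At the saddle point C6-C5 measures 2.19 Å (bond order 0.31) and S9-C8 measures 2.69 Å (bond order 0.29). There the two forming bonds have come 31% of their way on the mean; in its class, 410 steps computed alike, the median is 27% and eight of ten lie between 22% and 32%: this step lies at the upper edge of that span, within a point of its end. Of these steps the half with a reaction energy of -33.6 kcal/mol or under has its saddle points at a median of 26%, the other half at 29%: in this class the bonds have come less far at the saddle points of the more downhill steps; this step is of the less downhill half. Its class beside two others computed alike, in the order of their median reaction energies; each gives that median and the median of how far the bonds have come at the saddle points: this step's own class, 410 steps: -33.6 kcal/mol, 27%; 195 steps of the kind a rearrangement of an isocyanide to a nitrile: -19.3 kcal/mol, 61%; 42 steps of the kind a Chugaev elimination: +2.6 kcal/mol, 45%. A next step of this step's class has 5 points to allow for around the class's median: eight of ten or more of its steps keep within that; less far the more downhill that next step is. With the geometries unchanged, a better level, ωB97M-V/def2-TZVP, gives this step a reaction energy of -41.6 kcal/mol. At ωB97M-V/def2-TZVP the median reaction energy for this step's class would be about -44 kcal/mol in place of -33.6 kcal/mol.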